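In `C[c:8]1[n:5]o[c:4](N)[cH:7]1>>C[C:8]1=[CH:7][C:4]2(N)O[N:5]12`, which of the bonds C4-N5, C4-C7, C8-C7 and C8-N5 is made, and what becomes of the other three?

A carbon-nitrogen bond forms, an aromatic carbon-carbon bond becomes a double bond, an aromatic carbon-carbon bond becomes a single bond, an aromatic carbon-nitrogen bond becomes a single bond, an aromatic carbon-oxygen bond becomes a single bond and an aromatic nitrogen-oxygen bond becomes a single bond: this pattern the step shares with the other members of its class, steps that start from one molecule, all from two public data sets, all recomputed at one level. In the steps of one class the same bonds change and the same ones share an atom; the members have at most 10 non-hydrogen atoms.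

The reactant is a five-membered aromatic ring in the sequence C4, C7, C8, N5, oxygen, closed by the bond from that oxygen to C4. C4 carries an amino group, C7 a hydrogen and C8 a methyl group. N5 carries no substituent, and its ring neighbours are C8 and the oxygen. C4-N5 forms, joining two atoms that stand on either side of the oxygen. C4-C7 drops to a single bond, C8-C7 rises to a double bond and C8-N5 drops to a single bond. The product is a bicycle whose two new rings share C4-N5: a three-membered ring of C4, N5 and the oxygen, and a four-membered ring of C4, C7, C8 and N5. C4 now bears four single bonds, to the amino nitrogen, the oxygen, N5 and C7. N5 bears three, to C4, C8 and the oxygen.

The two barriers told here count from the minimum at the reactant end of the path; in this class one molecule passes through the saddle point; all at B3LYP-D3(BJ)/def2-SVP in the gas phase, the geometries and harmonic frequencies too. Vibrations keep half a quantum each even at absolute zero: the zero-point energy; its change on the way to the saddle point goes into the barrier. This step's barrier goes from 80.4 kcal/mol in electronic energy to 77.8 kcal/mol with zero-point energy: by -2.6 kcal/mol. Over 32 counted steps of the class: a median correction of -3.2 kcal/mol, -3.6 kcal/mol to -2.5 kcal/mol for four in five; this step's correction lies inside that range. A margin of 0.7 kcal/mol around the electronic barrier less 3.2 kcal/mol took in at least four in five of these steps: keep it for a further step. Checked on this step itself: 77.2 kcal/mol from the rule, 77.8 kcal/mol from the calculation, a distance of 0.6 kcal/mol, inside the margin.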